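The question is which bonds form and break in `[BH3-:9][NH3+:4].Clc1cccc(C[CH:8]=[O:2])c1>>[BH2:9][NH2:4].Clc1cccc(C[CH2:8][OH:2])c1`, and what the calculation gives for the barrier of this step. On the left, `[BH3-:9][NH3+:4]` has B9 bonded to N4; B9 carries three hydrogens, H9 among them, and a formal negative charge, and N4 carries three hydrogens, H4 among them, and a formal positive charge. Its partner `[O:2]=[CH:8]Cc1cccc(Cl)c1` has C8 doubly bonded to O2, with one hydrogen on C8 and a methylene group joining C8 to a benzene ring that bears chlorine in the meta position. As drawn, from left to right, this step is a transfer of two hydrogens from an amine borane to a carbonyl group. H9 passes from B9 to C8: B9-H9 breaks and H9-C8 forms. H4 passes from N4 to O2: H4-N4 breaks and H4-O2 forms. On the right, `[BH2:9][NH2:4]` has two hydrogens on B9 and two on N4, both atoms formally uncharged, and `[OH:2][CH2:8]Cc1cccc(Cl)c1` is an alcohol with two hydrogens on C8 and the former H4 on O2. C8-O2 drops to a single bond. One level serves throughout, B3LYP-D3(BJ)/def2-SVP, and the energies are electronic; a solvent model enters by single points alone, on the geometries optimised in the gas phase; as its zero a barrier has the separated molecules. For this step the calculation gives a barrier of 4.9 kcal/mol in a conductor-like polarizable continuum model of acetonitrile and of 6.2 kcal/mol in the SMD (solvation model based on density) continuum model of acetonitrile: the change of model shifts the barrier by +1.3 kcal/mol. With 292 steps of this class counted, the barrier shifts by a median of +1.4 kcal/mol, in eight of ten steps by +1.1 kcal/mol to +1.6 kcal/mol; this step, itself counted, lies within that span. Where a further step of this class comes in, the barrier in the conductor-like model of acetonitrile plus 1.4 kcal/mol serves as the estimate of the one in the SMD model of acetonitrile; the margin that goes with the estimate is 0.3 kcal/mol, the span's greatest distance from the median; what the margin covers is the shift's spread among the counted steps, not a model's error. With this step's own numbers the rule reads 4.9 kcal/mol plus 1.4 kcal/mol, or 6.3 kcal/mol, while the SMD model of acetonitrile gives 6.2 kcal/mol, and that leaves 0.1 kcal/mol, inside the margin; had nothing been added, 1.3 kcal/mol would lie between the two. On the same geometries the more reliable ωB97M-V/def2-TZVP puts this step's gas-phase barrier 7.1 kcal/mol higher than B3LYP-D3(BJ)/def2-SVP does.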